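`C[CH2:4][OH:5].C[C@H](C(F)(F)F)[CH:2]=[O:9]>>C[CH:4]=[O:5].C[C@H](C(F)(F)F)[CH2:2][OH:9]`

`C[CH2:4][OH:5].COC(=O)C[C@H](C)[CH:2]=[O:9]>>C[CH:4]=[O:5].COC(=O)C[C@H](C)[CH2:2][OH:9]`

Taken from left to right as drawn, the one reaction is an uncatalysed transfer of two hydrogens from an alcohol to a carbonyl group and so is the other.

Both reactions start from the same alcohol, ethanol, and both give the same carbonyl compound, acetaldehyde. In each, the partner of ethanol is an aldehyde, with C2 as its carbonyl carbon and O9 as its carbonyl oxygen, and the carbon next to C2 carries a methyl group and one hydrogen. On the left-hand side of the trifluoromethyl member, ethanol stands beside the aldehyde with the trifluoromethyl group; on the right-hand side, acetaldehyde stands beside the primary alcohol with that same group. The (methoxycarbonyl)methyl member has ethanol and the aldehyde with the (methoxycarbonyl)methyl group on the left-hand side, and acetaldehyde and the matching primary alcohol on the right-hand side. In both, the right-hand side has two bonds that the left-hand side lacks, H4-C2 and H5-O9. Two bonds are gone, H4-C4 and O5-H5. C4-O5 rises to a double bond, and C2-O9 drops to a single bond. The one group that changes is the trifluoromethyl group in one member and the (methoxycarbonyl)methyl group in the other. On each side it sits on the carbon next to C2: beside a carbonyl carbon on the left, beside the carbon bearing the new hydroxyl group on the right.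

The structures of reactants and products were optimised once, at B3LYP-D3(BJ)/def2-SVP, and both levels use them; the reaction energies compared are electronic ones, for the gas phase; one definition serves both members: right-hand side less left-hand side, taken between the separate, relaxed molecules of the two sides; lower means further towards the negative; at 1.0 kcal/mol or less apart, two reaction energies are too close to call.

At B3LYP/def2-SVP, -4.7 kcal/mol is computed as the reaction energy of the trifluoromethyl member, -2.2 kcal/mol as that of the (methoxycarbonyl)methyl member, so that the trifluoromethyl member lies 2.5 kcal/mol lower.

The trifluoromethyl member has a reaction energy of -5.3 kcal/mol at B3LYP-D3(BJ)/def2-SVP, the (methoxycarbonyl)methyl member one of -3.4 kcal/mol: a difference of 1.9 kcal/mol, and the trifluoromethyl member lies lower.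

Subtracting the trifluoromethyl member's reaction energy from the (methoxycarbonyl)methyl member's gives the energy of a formal exchange: the (methoxycarbonyl)methyl member's reaction forwards, the trifluoromethyl member's backwards.

The step from B3LYP/def2-SVP to B3LYP-D3(BJ)/def2-SVP changes the reaction energy of the trifluoromethyl member by -0.6 kcal/mol and that of the (methoxycarbonyl)methyl member by -1.2 kcal/mol; with its sign, the difference is +2.5 kcal/mol before and +1.9 kcal/mol after the change, 0.6 kcal/mol apart.

From 225 reactions of this class 249 pairs were formed and counted: 0.2 kcal/mol is the median size of a difference's change, 0.6 kcal/mol that of a reaction energy's shift; in eight pairs out of ten the change is 0.4 kcal/mol or less; ranking is possible at B3LYP/def2-SVP for 162 pairs: at B3LYP-D3(BJ)/def2-SVP the ranking comes out the same in 152, opposite in none, too close to call in 10; this pair is part of that count.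

Looking ahead to the next pair of this class, the difference at B3LYP/def2-SVP is kept as the estimate at B3LYP-D3(BJ)/def2-SVP, with 0.4 kcal/mol either way covering eight cases out of ten; the lower member stays the lower in 152 of 162 pairs that can be ranked; single reaction energies are shifted at least twice as much, 0.6 kcal/mol against 0.2 kcal/mol in the median; the 0.4 kcal/mol reflects how the differences scatter, not how accurate either level is.

Carried over unchanged, this pair's difference would be off by 0.6 kcal/mol, outside the 0.4 kcal/mol allowed; the ranking is the same both times: the trifluoromethyl member lies lower at B3LYP/def2-SVP and at B3LYP-D3(BJ)/def2-SVP.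

How often such an estimate holds was counted on some computed cases of the class; for further cases it may hold less often.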